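Two bonds have to be made in `FC(F)(F)[C:7]#[N+:2][O-:4].C/[CH:6]=[CH:1]/c1ccncc1>>C[C@@H:6]1[O:4][N:2]=[C:7](C(F)(F)F)[C@H:1]1c1ccncc1`: C7-C1 and O4-C6. On the way, C1-C6 drops to a single bond. C7-N2 is drawn triple on the left and double on the right. O4-N2 is drawn single on both sides, and the formal charges on N2 and O4 are gone in the product. The step drawn here, read from left to right, is a 1,3-dipolar cycloaddition of a nitrile oxide to an alkene. Partner A is `[O-:4][N+:2]#[C:7]C(F)(F)F`, which bears N2, O4 and C7, and partner B is `C/[CH:6]=[CH:1]/c1ccncc1`, which bears C1 and C6.

Now the groups, as a bench chemist looks at them. The trifluoromethyl group stands on C7, the carbon that ends up in the ring next to N2. The pyridine ring stands on C1 and a methyl group on C6. So the new C7-C1 bond joins the carbon with the trifluoromethyl group to the carbon with the pyridine ring, and the new O4-C6 bond puts the oxygen on the carbon with the methyl group. The product ring has five atoms: O4, N2, C7, C1 and C6.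

That leaves a short list of questions. How far apart are the reacting ends at the saddle point? How much of each new bond is in place there? Which of the two molecules hands electrons to the other? How high is the climb, what does it cost to bend each molecule into shape, and where does the step end?

At the saddle point the calculation finds lengths of 2.20 Å for C7-C1 and 2.40 Å for O4-C6 at the transition state. The finished ring has C7-C1 measuring 1.51 Å at the product end of the path and O4-C6 measuring 1.46 Å. Distances alone leave the second question open. The charges are IAO charges and the bond orders are of Wiberg's kind, in the IAO basis, at B3LYP-D3(BJ)/def2-SVP. C7-C1 has covered 29% of the way to its product bond order at the transition state, and O4-C6 has covered 22% of the way to its product bond order. In the same structure, the bonds already there show a C7-N2 bond order of 2.08, a C1-C6 bond order of 1.57 and an O4-N2 bond order of 1.44. This is an early transition state, and the path has a single stage.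

Now the electrons. Partner B has given up 0.10 e of charge at the transition state, and partner A has taken up 0.10 e of charge at the transition state. Energies come next. What follows is electronic energy with zero-point energy at ωB97M-V/def2-TZVP on geometries from B3LYP-D3(BJ)/def2-SVP in the gas phase, with each barrier counted from the separated molecules, wherever nothing else is named. Looking at the filled and empty orbitals of the pair, the gap from the HOMO of partner A to the LUMO of partner B at B3LYP-D3(BJ)/def2-SVP, 6.9 eV, is larger than the gap from the HOMO of partner B to the LUMO of partner A at B3LYP-D3(BJ)/def2-SVP, 5.6 eV. As for the climb, the calculation gives a 10.7 kcal/mol barrier above the separated molecules, in electronic energy with zero-point energy at ωB97M-V/def2-TZVP//B3LYP-D3(BJ)/def2-SVP in the gas phase. Bending is the next cost to look at. The 19.1 kcal/mol of electronic energy to distort partner A, the 4.1 kcal/mol of electronic energy to distort partner B and the electronic interaction energy of -17.6 kcal/mol between them add up to the barrier of 5.6 kcal/mol in electronic energy above the separated molecules at B3LYP-D3(BJ)/def2-SVP in the gas phase. The step ends with a reaction energy that comes to -51.7 kcal/mol between the separate, relaxed molecules of the two sides, in electronic energy with zero-point energy at ωB97M-V/def2-TZVP//B3LYP-D3(BJ)/def2-SVP in the gas phase.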